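`CCOc1cccc([C:1]2=[CH:3][C:8](=[O:2])[C:10](=[O:5])[O:9]2)c1`

I start with the drawing. C1 carries an aryl group, and that aryl ring has an ethoxy substituent. C1 has two neighbours in the other ring, C3 on one side and O9 on the other. C3 bears a single hydrogen. C8 and C10 sit side by side, and each is a carbonyl carbon: O2 is on C8, O5 is on C10. O9 joins C10 back to C1. The ring is five-membered. I write the step out: `CCOc1cccc([C:1]2=[CH:3][C:8](=[O:2])[C:10](=[O:5])[O:9]2)c1>>CCOc1cccc([C:1]([CH:3]=[C:8]=[O:2])=[O:9])c1.[C-:10]#[O+:5]`.

The step drawn here, read from left to right, is a loss of carbon monoxide from a furan-2,3-dione to an alpha-oxoketene.

Now I list the changes as drawn. O9-C10 breaks. C10-C8 breaks. C10 leaves with O5, so the ring opens. C3-C1 drops to a single bond. C8-C3 rises to a double bond. O9-C1 rises to a double bond. C10-O5 rises to a triple bond. That settles the bookkeeping.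

Next comes the expectation from the structures alone. The forecaster reasoned that C10-C8, the bond between the two carbonyl carbons, would be the weak link. It reasoned that stretching this bond would let C8 begin to turn into the ketene carbon. The forecaster argued that breaking O9-C10 first would leave a less favourable fragment. O9-C10 should lag and let go only past the saddle, and C10-C8 should be well stretched there. The forecaster expected a single stage through one transition state, with no intermediate. It expected that transition state to lie roughly midway. It guessed a figure for the barrier too.

I fix my terms. Unless something else is named, an energy here is an electronic energy at B3LYP-D3(BJ)/def2-SVP in the gas phase, and a barrier is counted from the minimum at the reactant end of the path. By bond order is meant the Wiberg bond order in the IAO basis, by charge the IAO charge.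

I keep my eye on O9-C10 and C10-C8, the two ring bonds to C10. At 23% of the stretch of the path in which the bonds change the electronic energy at B3LYP-D3(BJ)/def2-SVP in the gas phase is 20.8 kcal/mol above the minimum at the reactant end of the path, with O9-C10 at 1.79 Å (bond order 0.54), C10-C8 at 1.77 Å (0.70).

Which of the two bonds moves first? O9-C10 is half changed at 27% of the stretch of the path in which the bonds change. C10-C8 is half changed at 43% of that stretch. At the transition state, C10-C8 is less advanced than O9-C10. On the sequence: the blind forecast that C10-C8 would change before O9-C10 along the path does not hold: along the path C10-C8 lags behind O9-C10.

How many stages does the path run in? The forecast that the path would run in one stage holds: the path has a single stage.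

Where does the transition state lie? The transition state comes at 49% of the stretch of the path in which the bonds change. The blind forecast that the transition state would be central does not hold: judged by how far the bond changes have come at the transition state, 68% on average (under 40% early, over 60% late), the transition state is late; the per cent of the stretch says where it lies on the way, which is another measure.

How high is the climb? The calculation gives a 28.4 kcal/mol barrier in electronic energy above the minimum at the reactant end of the path at ωB97M-V/def2-TZVP//B3LYP-D3(BJ)/def2-SVP in the gas phase. Beside it stands a 28.6 kcal/mol barrier in electronic energy above the minimum at the reactant end of the path at B3LYP-D3(BJ)/def2-SVP in the gas phase. The blind forecast of 32.0 kcal/mol for the barrier in electronic energy above the minimum at the reactant end of the path at B3LYP-D3(BJ)/def2-SVP in the gas phase was 3.4 kcal/mol too high.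

I go on along the stretch and return to O9-C10 and C10-C8. At 97% of the stretch of the path in which the bonds change the electronic energy at B3LYP-D3(BJ)/def2-SVP in the gas phase is 23.8 kcal/mol above the minimum at the reactant end of the path, with O9-C10 at 2.46 Å (bond order 0.08), C10-C8 at 2.70 Å (0.05). The point at 97% of that stretch is not the path's end: its energy stands 4.4 kcal/mol above the minimum at the product end of the path. The calculation closes with a reaction energy in electronic energy between the minima at the two ends of the path at B3LYP-D3(BJ)/def2-SVP in the gas phase that comes to 19.4 kcal/mol.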